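The drawn reactant `C/[C:2](=[CH:6]/[C:1](=[O:7])C(C)C)[O:3][SiH:8](C)C` carries an isopropyl group on C1 and a methyl group on C2. C1 is a carbonyl carbon, double-bonded to O7, and C6, which bears one hydrogen, is double-bonded to C2. O3 stands on C2 and carries Si8, which holds two methyl groups and a hydrogen. O3 and O7 thus stand at the two ends of the chain C2, C6, C1.

In the product `C[C:2](=[O:3])/[CH:6]=[C:1](\[O:7][SiH:8](C)C)C(C)C`, Si8 stands on O7. The O7-Si8 bond forms and the O3-Si8 bond breaks. C1-C6 rises to a double bond, as does C2-O3, while O7-C1 and C6-C2 each drop to a single bond. The isopropyl group stays on C1 and the methyl group on C2, so the two sides are distinct isomers.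

The saddle point of this step and the minima on both sides were optimised at B3LYP-D3(BJ)/def2-SVP; every other level here is a single point on those geometries. How high is the barrier to this transfer? What energy separates the two isomers? How far do these numbers differ from level to level on the same structures?

Barriers are counted from the reactant at its lowest located minimum; unless something else is named they are given in electronic energy, in the gas phase, at B3LYP-D3(BJ)/def2-SVP. For the transfer of Si8 from O3 to O7, the calculation finds a 6.2 kcal/mol barrier in electronic energy above the reactant at its lowest located minimum at B3LYP-D3(BJ)/def2-SVP in the gas phase. Between the two isomers stands a reaction energy in electronic energy between the separate, relaxed molecules of the two sides at B3LYP-D3(BJ)/def2-SVP in the gas phase that comes to -0.7 kcal/mol.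

The first set of single points yields a 5.4 kcal/mol barrier in electronic energy above the reactant at its lowest located minimum at PBE0-D3(BJ)/def2-TZVP//B3LYP-D3(BJ)/def2-SVP in the gas phase. For the two isomers, the same set yields a reaction energy in electronic energy between the separate, relaxed molecules of the two sides at PBE0-D3(BJ)/def2-TZVP//B3LYP-D3(BJ)/def2-SVP in the gas phase that comes to -0.3 kcal/mol. In electronic energy in the gas phase, the change from B3LYP-D3(BJ)/def2-SVP to PBE0-D3(BJ)/def2-TZVP//B3LYP-D3(BJ)/def2-SVP moves the barrier, counted from the reactant at its lowest located minimum, by 0.8 kcal/mol, which counts as about the same.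

The remaining single points, on those structures once again, give a 7.2 kcal/mol barrier in electronic energy above the reactant at its lowest located minimum at ωB97X-D/def2-TZVP//B3LYP-D3(BJ)/def2-SVP in the gas phase. For the two isomers, they give a reaction energy in electronic energy between the separate, relaxed molecules of the two sides at ωB97X-D/def2-TZVP//B3LYP-D3(BJ)/def2-SVP in the gas phase that comes to -0.5 kcal/mol. In electronic energy in the gas phase, the change from B3LYP-D3(BJ)/def2-SVP to ωB97X-D/def2-TZVP//B3LYP-D3(BJ)/def2-SVP raises the barrier, counted from the reactant at its lowest located minimum, by 1.1 kcal/mol.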